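`C[Si](C)(C)[C:5]1=[CH:9][CH2:4][C:2](=[O:3])[CH2:7]1>>C[Si](C)(C)[C:5]([CH:9]=[CH2:4])=[CH2:7].[C-:2]#[O+:3]`

`Cl[C:5]1=[CH:9][CH2:4][C:2](=[O:3])[CH2:7]1>>[O+:3]#[C-:2].Cl[C:5]([CH:9]=[CH2:4])=[CH2:7]`

Taken from left to right as drawn, each of the two reactions is a cheletropic loss of carbon monoxide from a cyclic ketone to a diene.

One group separates the two structures: the trimethylsilyl member bears a trimethylsilyl group on C5, and the chloro member bears a chlorine atom there. The left-hand side of each reaction holds one molecule, a five-membered cyclic ketone with one carbon-carbon double bond in the ring. The right-hand side holds two molecules: an open-chain diene and carbon monoxide. In both reactions, two bonds are gone on the right-hand side, C4-C2 and C7-C2, and C2 remains bonded to O3 alone. C4-C9 rises to a double bond and C5-C7 rises to a double bond, while C9-C5 drops to a single bond. C2-O3, a double bond in the ketone, is a triple bond in carbon monoxide, with formal charges on C2 and O3. The diene runs C7, C5, C9, C4, with C7 and C4 as its methylene ends. The changed group sits on C5 on each side. C5 is an end of C5-C7 and of C9-C5, so the group stands on an atom whose bonds change order. On the left-hand side, that atom is next to C7, an end of a breaking bond, and two bonds from C2. On the right-hand side, C5 is an inner carbon of the diene.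

A difference of 1.0 kcal/mol or less is too close to call; above that, the lower reaction energy is the more negative or less positive one; only the level changes; the reaction energies stay electronic and in the gas phase; a reaction energy is, for both members, the difference between the separate, relaxed molecules of the two sides, left-hand side subtracted from right-hand side; the same structures, those optimised at B3LYP-D3(BJ)/def2-SVP, are used at both levels. At B3LYP-D3(BJ)/def2-SVP the trimethylsilyl member shows a reaction energy of 31.0 kcal/mol, the chloro member one of 28.3 kcal/mol; the two differ by 2.7 kcal/mol, with the chloro member the lower. The trimethylsilyl member has a reaction energy of 26.7 kcal/mol at ωB97M-V/def2-TZVP, the chloro member one of 24.0 kcal/mol; the chloro member's reaction energy is the lower of the two, by 2.7 kcal/mol. On paper, the chloro member's reaction forwards and the trimethylsilyl member's backwards add up to an exchange, whose energy is the chloro member's reaction energy less the trimethylsilyl member's. From B3LYP-D3(BJ)/def2-SVP to ωB97M-V/def2-TZVP, -4.3 kcal/mol is the shift of the trimethylsilyl member's reaction energy and -4.3 kcal/mol that of the chloro member's; the difference is -2.7 kcal/mol both times: unchanged to the tenth. For this class the count runs over 320 pairs, which draw on 264 reactions: one reaction energy shifts by 4.5 kcal/mol and a pair's difference by 0.5 kcal/mol (median sizes); in eight pairs out of ten the difference changes by 1.1 kcal/mol at most; of 192 pairs with a lower member at B3LYP-D3(BJ)/def2-SVP, that member is still the lower at ωB97M-V/def2-TZVP in 148, the other one in none, and the call is too close in 44; this pair is one of the pairs counted for the class. Looking ahead to the next pair of this class, the difference at B3LYP-D3(BJ)/def2-SVP serves as the estimate at ωB97M-V/def2-TZVP, to within 1.1 kcal/mol eight times out of ten; the ranking is kept in 148 of 192 ranked pairs; a difference changes by 0.5 kcal/mol in the median, a reaction energy on its own shifts by 4.5 kcal/mol: at least twice as much; the counts compare one setting with the other and give no verdict on either level. The rule holds exactly here: the difference is the same to the tenth at both settings; and the chloro member keeps the lower reaction energy from B3LYP-D3(BJ)/def2-SVP to ωB97M-V/def2-TZVP.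

How often such an estimate holds was counted on some computed cases of the class; for further cases it may hold less often.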